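How can one saddle point have several barriers, and which number do I quote for this step?

Let us begin with the structures of this particular molecule: `Fc1ccc(C[S@H+:3][SiH2-:9])cc1>>Fc1ccc(C[S:3][SiH3:9])cc1`. On the left, S3 carries three groups: a methylene group, the silicon Si9 and the hydrogen H3. The methylene group leads to a six-membered aromatic ring. That ring bears a fluorine atom opposite the methylene group. Si9 carries two hydrogens of its own besides its bond to S3. The drawing also gives the two reacting atoms formal charges, plus on S3 and minus on Si9. On the right, both charges are gone, the former H3 stands on Si9, and Si9 now has three hydrogens. Two bonds are drawn as changing: Si9-H3 forms and S3-H3 breaks.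

The step drawn here, read from left to right, is a shift of a hydrogen from sulfur to silicon in the Lewis adduct of a silylene with a single thiol molecule, the second half of the insertion into the S-H bond, computed in the gas phase.

Now we can put your question in concrete terms. How high is the saddle point between these two structures? From which point on the energy scale is that height counted? And what becomes of the number when the structures stay the same and the level of theory changes?

One convention comes before any energy: here the level is ωB97M-V/def2-TZVP//B3LYP-D3(BJ)/def2-SVP in the gas phase, energies are told in electronic energy and a barrier is measured from the reactant at its lowest located minimum, save where something else is named. On that convention, this passage of H3 has a barrier of 19.2 kcal/mol at ωB97M-V/def2-TZVP//B3LYP-D3(BJ)/def2-SVP in the gas phase, in electronic energy, above the reactant at its lowest located minimum.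

Next, look at the starting point. The minimum at the reactant end of the path is a starting point of its own. The step then has a barrier of 18.7 kcal/mol at ωB97M-V/def2-TZVP//B3LYP-D3(BJ)/def2-SVP in the gas phase, in electronic energy, above the minimum at the reactant end of the path.

Now keep the structures and change the level. Here, one set of structures, the saddle point and the minima on both sides as optimised at B3LYP-D3(BJ)/def2-SVP, gives a barrier in electronic energy above the reactant at its lowest located minimum in the gas phase of 15.9 kcal/mol at B3LYP-D3(BJ)/def2-SVP, 17.3 kcal/mol at M06-2X/6-311+G(d,p), 19.3 kcal/mol at M06-2X/6-31G(d), 17.3 kcal/mol at ωB97X-D/6-311+G(d,p) and 19.2 kcal/mol at ωB97M-V/def2-TZVP.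

Each of these can also be set against the level of the geometry, one at a time. First, in electronic energy in the gas phase, the change from B3LYP-D3(BJ)/def2-SVP to M06-2X/6-311+G(d,p)//B3LYP-D3(BJ)/def2-SVP raises the barrier, counted from the reactant at its lowest located minimum, by 1.4 kcal/mol. Second, in electronic energy in the gas phase, the change from B3LYP-D3(BJ)/def2-SVP to M06-2X/6-31G(d)//B3LYP-D3(BJ)/def2-SVP raises the barrier, counted from the reactant at its lowest located minimum, by 3.4 kcal/mol. Third, in electronic energy in the gas phase, the change from B3LYP-D3(BJ)/def2-SVP to ωB97X-D/6-311+G(d,p)//B3LYP-D3(BJ)/def2-SVP raises the barrier, counted from the reactant at its lowest located minimum, by 1.4 kcal/mol.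

That leaves the question of where the step leads, once H3 has reached silicon.

The step has a reaction energy of -44.7 kcal/mol at B3LYP-D3(BJ)/def2-SVP in the gas phase, in electronic energy, between the minima at the two ends of the path.

The step has a reaction energy of -46.1 kcal/mol at ωB97M-V/def2-TZVP//B3LYP-D3(BJ)/def2-SVP in the gas phase, in electronic energy, between the minima at the two ends of the path.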